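`O=[N+]([O-])c1ccc(-c2cc[c:5](-[c:3]3[n:8][o:9][c:2](=O)[o:1]3)cn2)cc1>>O=[C:2]=[O:9].O=[N+]([O-])c1ccc(-c2cc[c:5]([N:8]=[C:3]=[O:1])cn2)cc1`

`O=[c:2]1[o:9][n:8][c:3](-[c:5]2ccc(-c3ccccc3)nc2)[o:1]1>>O=[C:2]=[O:9].c1ccc(-c2cc[c:5]([N:8]=[C:3]=[O:1])cn2)cc1`

One class holds both reactions shown: taken from left to right as drawn, either one is a loss of carbon dioxide from a dioxazolone to an isocyanate (the Lossen type).

A single change separates the two structures: the 4-nitrophenyl member carries a nitro group on its terminal benzene ring, at the carbon para to the link with the pyridine ring, and the phenyl member carries a hydrogen atom at that carbon. On the left-hand side of each reaction stands one molecule, a pyridine with an aryl group on one ring carbon and a dioxazolone on C5, attached through the ring atom C3. That five-membered ring consists of C3, N8, O9, C2 and O1. On the right-hand side stand two molecules: carbon dioxide, made up of C2, O9 and the carbonyl oxygen of the left-hand side, and an aryl isocyanate with the chain C5, N8, C3, O1. In both reactions C5-N8 forms, and C5-C3, N8-O9 and C2-O1 break. C3-O1 rises to a double bond, and O9-C2 rises to a double bond. The changed group stands on none of these atoms and on no atom next to them. On the left-hand side, the aryl ring that holds it is bonded to the pyridine carbon para to C5, and the nitro group sits para to that link. On the right-hand side it has this same position relative to C5, the carbon that now bears N8.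

The four numbers rest on the structures optimised in the gas phase; right-hand side less left-hand side, taken between the separate, relaxed molecules of the two sides: that is either member's reaction energy; which member has the lower, that is the more negative, reaction energy is said only for differences above 1.0 kcal/mol; the reaction energies compared are electronic ones, from the single level B3LYP-D3(BJ)/def2-SVP.

In the gas phase the 4-nitrophenyl member shows a reaction energy of -42.4 kcal/mol, the phenyl member one of -41.3 kcal/mol; the two differ by 1.1 kcal/mol, with the 4-nitrophenyl member the lower.

The 4-nitrophenyl member has a reaction energy of -41.5 kcal/mol in a conductor-like polarizable continuum model of acetonitrile, the phenyl member one of -40.6 kcal/mol; neither is named as the lower, since 0.9 kcal/mol is too close to call.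

Subtracting the 4-nitrophenyl member's reaction energy from the phenyl member's gives the energy of a formal exchange: the phenyl member's reaction forwards, the 4-nitrophenyl member's backwards.

As the medium changes, the 4-nitrophenyl member's reaction energy shifts by +0.9 kcal/mol, the phenyl member's by +0.7 kcal/mol; the difference was +1.1 kcal/mol and becomes +0.9 kcal/mol: a change of 0.2 kcal/mol.

The count for this class covers 269 pairs built from 190 reactions: 0.2 kcal/mol is the median size of a difference's change, 1.1 kcal/mol that of a reaction energy's shift; in eight pairs out of ten the change is 0.5 kcal/mol or less; for the 104 pairs that can be ranked in the gas phase, the ranking in the conductor-like model of acetonitrile is the same in 96, reversed in none and too close to call in 8; this pair was itself counted.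

In the case of one more pair from this class, no correction is applied: the difference in the gas phase is taken over in the conductor-like model of acetonitrile, and eight times out of ten that misses by 0.5 kcal/mol or less; in 96 of the 104 ranked pairs the lower member stays the same; one reaction energy alone shifts by 1.1 kcal/mol in the median, at least double the 0.2 kcal/mol of a difference; the accuracy of the continuum model is not what these counts test.

For this pair the rule is off by 0.2 kcal/mol, a miss within the 0.5 kcal/mol that covers eight pairs in ten; the 4-nitrophenyl member lies lower in the gas phase, while in the conductor-like model of acetonitrile no lower member can be named.

How often such an estimate holds was counted on some computed cases of the class; for further cases it may hold less often.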